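`C/[C:5]([CH:7]=[O:6])=[C:9](/C)N`

An amino group and a methyl group sit on C9, a methyl group and a formyl group sit on C5, and a double bond joins these two carbons in the step drawn as `C/[C:5]([CH:7]=[O:6])=[C:9](/C)N>>C[C:5]1=[CH:7][O:6][C:9]1(C)N`. A carbon-oxygen bond forms, a carbon-carbon single bond becomes a double bond, a carbon-carbon double bond becomes a single bond and a carbon-oxygen double bond becomes a single bond: this pattern the step shares with the other members of its class, steps that start from one molecule, all from a public data set, all recomputed alike. The sorting looks at the changing bonds and at which of them share an atom, at nothing beyond in the molecule; the members hold up to 9 non-hydrogen atoms. The reactant `C/[C:9](N)=[C:5](/C)[CH:7]=[O:6]` is a single open-chain molecule, an aldehyde whose carbonyl carbon C7 bears one hydrogen and is attached to C5, with the carbonyl oxygen O6 at the end of the chain. Along that chain, C7 and C5 lie between O6 and C9. The new bond C9-O6 forms across them, joining the carbonyl oxygen to the carbon that holds the amino group. In the same step C9-C5 drops to a single bond, C5-C7 rises to a double bond and C7-O6 drops to a single bond. At the saddle point the reacting atoms C5, C7, O6 and C9 form a ring of four atoms. New in the product `C[C:5]1=[CH:7][O:6][C:9]1(C)N` is a four-membered ring holding one oxygen: C9 now has four single bonds, to the ring oxygen, the amino nitrogen, its methyl group and C5, and C7 bears the ring oxygen and its hydrogen. Gas phase, electronic energies, barriers from the minimum at the reactant end of the path; the geometries come from B3LYP-D3(BJ)/def2-SVP. This step's barrier reads 37.4 kcal/mol at B3LYP/def2-SVP and 37.5 kcal/mol at B3LYP-D3(BJ)/def2-SVP, a move by +0.1 kcal/mol. The class's own record, 123 steps computed alike: a median move of +0.3 kcal/mol, eight of ten from -0.2 kcal/mol to +0.7 kcal/mol: this step lies inside that span. A small median move, +0.3 kcal/mol: the allowance is what to mind; the barrier at B3LYP-D3(BJ)/def2-SVP of a next step computed alike is estimated by its barrier at B3LYP/def2-SVP with the class's median added, give or take 0.5 kcal/mol: the sum lay that near in eight of ten or more of the steps counted. With nothing added this step's barriers at B3LYP/def2-SVP and at B3LYP-D3(BJ)/def2-SVP lie 0.1 kcal/mol apart; the class's median added gives a sum of 37.7 kcal/mol, 0.2 kcal/mol away: within the allowance; here the barrier at B3LYP/def2-SVP taken as it is lies nearer than the sum. This step is one of the 123 steps counted.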